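My question is about the step `C[N+:3]([BH3-:4])=[C:8](C1CC1)C1CC1>>C[N:3]([BH2:4])[CH:8](C1CC1)C1CC1`: how far does its barrier differ from one level of theory to the next?

Start with the bonds that have to change. H4-C8 forms and B4-H4 breaks, which carries H4 from B4 across to C8. In the same step C8-N3 drops to a single bond. As drawn, from left to right, this step is a hydride shift from boron to carbon in the Lewis adduct of a borane and an imine. The step starts from the Lewis adduct of the borane and the imine, and the B-N bond stays; the saddle point and the path are computed here for that adduct alone, in the gas phase.

Now read the two ends as drawn. In the reactant, N3 carries the positive formal charge and B4 the negative one. N3 also holds a methyl group, and C8 holds two cyclopropyl rings of three carbons each. In the product both formal charges are gone, C8 holds the former H4 beside its two rings, and B4 keeps two hydrogens.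

Your question needs one fixed set of structures. The saddle point and the minima on both sides were optimised at B3LYP-D3(BJ)/def2-SVP, and every other level here is a single point on those structures. Two things are open. How high is the barrier for moving H4 at each level? And what does each level give for the overall step?

The setting, unless another is named: electronic energy, B3LYP-D3(BJ)/def2-SVP, the gas phase, with a barrier measured from the reactant at its lowest located minimum. The optimised structures give a barrier of 24.1 kcal/mol above the reactant at its lowest located minimum, in electronic energy at B3LYP-D3(BJ)/def2-SVP in the gas phase. For the overall step they give a reaction energy that comes to -25.8 kcal/mol between the reactant and the product, each at its lowest located minimum, in electronic energy at B3LYP-D3(BJ)/def2-SVP in the gas phase.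

Take B3LYP/def2-SVP next, which shares its basis set with the level of the geometry. A single point on the structures yields a barrier of 24.5 kcal/mol above the reactant at its lowest located minimum, in electronic energy at B3LYP/def2-SVP//B3LYP-D3(BJ)/def2-SVP in the gas phase. With B3LYP-D3(BJ)/def2-SVP as the reference, B3LYP/def2-SVP//B3LYP-D3(BJ)/def2-SVP moves the barrier, counted from the reactant at its lowest located minimum, by no more than 0.4 kcal/mol, in electronic energy in the gas phase: the two values count as about the same. The overall step comes out with a reaction energy that comes to -26.6 kcal/mol between the reactant and the product, each at its lowest located minimum, in electronic energy at B3LYP/def2-SVP//B3LYP-D3(BJ)/def2-SVP in the gas phase.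

Now for a different basis set, with B3LYP/6-31G(d). Here the calculation yields a barrier of 25.0 kcal/mol above the reactant at its lowest located minimum, in electronic energy at B3LYP/6-31G(d)//B3LYP-D3(BJ)/def2-SVP in the gas phase. With B3LYP-D3(BJ)/def2-SVP as the reference, B3LYP/6-31G(d)//B3LYP-D3(BJ)/def2-SVP moves the barrier, counted from the reactant at its lowest located minimum, by no more than 0.9 kcal/mol, in electronic energy in the gas phase: the two values count as about the same. The overall step comes out with a reaction energy that comes to -24.9 kcal/mol between the reactant and the product, each at its lowest located minimum, in electronic energy at B3LYP/6-31G(d)//B3LYP-D3(BJ)/def2-SVP in the gas phase.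

The last one brings a different functional on the basis set of the geometry's level. The transfer of H4 to C8 now carries a barrier of 22.7 kcal/mol above the reactant at its lowest located minimum, in electronic energy at ωB97X-D/def2-SVP//B3LYP-D3(BJ)/def2-SVP in the gas phase. With B3LYP-D3(BJ)/def2-SVP as the reference, ωB97X-D/def2-SVP//B3LYP-D3(BJ)/def2-SVP gives a barrier, counted from the reactant at its lowest located minimum, that is 1.4 kcal/mol lower, in electronic energy in the gas phase. The overall step comes out with a reaction energy that comes to -28.5 kcal/mol between the reactant and the product, each at its lowest located minimum, in electronic energy at ωB97X-D/def2-SVP//B3LYP-D3(BJ)/def2-SVP in the gas phase.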